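In `C[Si:7](C)(C)[CH2:1][C:8](c1cccc(C#N)c1)=[O:9]>>C[Si:7](C)(C)[O:9][C:8](c1cccc(C#N)c1)=[CH2:1]`, the bond to be made joins Si7 to O9, and the bond to be broken joins Si7 to C1. As drawn, from left to right, this step is a 1,3-shift of a silyl group from carbon to oxygen.

The reactant, `C[Si:7](C)(C)[CH2:1][C:8](=[O:9])c1cccc(C#N)c1`, is a neutral ketone. Its carbonyl carbon C8 has three partners: O9 by a double bond, C1 by a single bond, and an aromatic six-membered carbon ring by a single bond. That ring bears a cyano group meta to the position that holds C8. C1 is a methylene carbon: it bears two hydrogens, and its other two bonds go to C8 and Si7. Si7 is a silicon atom with four single bonds, three of them to methyl groups and the fourth to C1. O9 is bonded to C8 alone. The four labelled atoms form the open chain Si7, C1, C8, O9, with silicon and oxygen at its two ends. The three methyl groups remain on Si7, the two hydrogens remain on C1, and the aromatic ring with its cyano group remains on C8.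

The product, `[CH2:1]=[C:8]([O:9][Si:7](C)(C)C)c1cccc(C#N)c1`, is a neutral silyl enol ether and an isomer of the ketone. In it, C1-C8 rises to a double bond and C8-O9 drops to a single bond. O9 now links C8 to Si7, and C1 is a methylene end that bears its two hydrogens and the double bond to C8.

On geometries from B3LYP-D3(BJ)/def2-SVP throughout: electronic energies in the gas phase, with barriers from the reactant at its lowest located minimum. 31.3 kcal/mol at M06-2X/def2-TZVP, 30.8 kcal/mol at ωB97M-V/def2-TZVP: this step's barrier moves by -0.5 kcal/mol between the two. Its class, 118 steps computed alike, has a median of -0.6 kcal/mol for that change, with eight of ten from -0.9 kcal/mol to -0.4 kcal/mol: this step lies inside that span. A next step of this class computed alike: its barrier at M06-2X/def2-TZVP plus the class's median, give or take 0.3 kcal/mol, is what to expect at ωB97M-V/def2-TZVP: it held in eight of ten or more of these steps. This step's own sum, 30.7 kcal/mol, misses its barrier at ωB97M-V/def2-TZVP by 0.1 kcal/mol: within the allowance; without the median added the miss is 0.5 kcal/mol; this step is itself among the 118 steps counted.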